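The forecaster saw no number from the calculation. It saw the structures and the bonds that change: `COC(=O)[C@H]1[C@@H](/[C:7]([O:4][CH2:9][CH:3]=[CH2:2])=[CH:8]\C[C@H]2[C@H](C)OC(=O)[C@@H]2C)CC=C2C[C@@H](O[C@H]3C[C@@H](OC)[C@@H](O)[C@@H](C)O3)CC[C@@]21C>>COC(=O)[C@H]1[C@@H]([C:7](=[O:4])[C@H:8](C[C@H]2[C@H](C)OC(=O)[C@@H]2C)[CH2:2][CH:3]=[CH2:9])CC=C2C[C@@H](O[C@H]3C[C@@H](OC)[C@@H](O)[C@@H](C)O3)CC[C@@]21C`.

The step is a Claisen rearrangement of an allyl enol ether.

In the reactant, O4 links C7 to the methylene carbon C9 of the allyl group. A double bond joins C7 to C8, and another joins C2 to C3 at the far end of the allyl group. C7 also carries a ring that bears the ester group on the neighbouring carbon, and a methylene on C8 links it to a lactone ring. C2-C8 forms and C9-O4 breaks. C7-C8 drops to a single bond and O4-C7 becomes a double bond. C3-C9 turns into a double bond and C2-C3 becomes single. In the product, C7 is a ketone carbon and C8 carries the new allyl chain.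

The forecaster reasoned that the new carbonyl should bring an early to moderately early transition state. It expected bond breaking to outrun bond making there. The forecaster pictured the allyl unit and the oxygen-bearing unit as loosely held. It expected partial positive charge on the first and partial negative charge on the second. The forecaster concluded that C9-O4 should be stretched and that C2-C8 should remain long. For the barrier, it reasoned that the alkyl group on C7 should stabilise the developing carbonyl and the polar transition state. It reasoned that the chain on C8 should add some donation. It thought the ester group should have only a small effect. The forecaster concluded that the barrier should lie somewhat below that of the unsubstituted parent.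

The energies and structures were obtained with OrbMol v2, which is a neural network potential. On the energies, barriers count from the reactant-side minimum, as gas-phase electronic energy.

The calculation places this step at a barrier of 32.4 kcal/mol, and the blind forecast of 27.0 kcal/mol for the barrier lay 5.4 kcal/mol too low. The path started from one initial conformer.

Now the geometry of the saddle point. GFN2-xTB gave the Wiberg bond orders. On the ketone side of the reacting atoms, the saddle point has C7-C8 with a bond order of 1.45 in the transition structure and O4-C7 with a bond order of 1.36. On the allyl side, it has C3-C9 with a bond order of 1.35 and C2-C3 with a bond order of 1.56. The two bonds that form and break appear there as C2-C8 with a bond order of 0.33 and C9-O4 with a bond order of 0.48.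

Turning to distances, the optimised product has C2-C8 at 1.54 Å at the path's product end, and the saddle point has C2-C8 measuring 2.22 Å in the transition state. The guess of 2.33 Å for C2-C8 was 0.11 Å too long.

For the carbon-oxygen bond, the reactant has C9-O4 of length 1.42 Å at the path's reactant end, and the saddle point has a C9-O4 distance of 1.87 Å in the transition state. The guess of 1.95 Å for C9-O4 lay 0.08 Å too long. The potential was trained to match ωB97M-V with def2-TZVPD. One shift fitted to DFT on steps of this kind lowered the energy of the saddle point by three tenths of a kcal/mol.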